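The ring to look at is the one in which the bonds change, in `Br[C:9]#[N+:2][O-:6].CC[C:7]#[C:5]C>>CC[c:7]1[o:6][n:2][c:9](Br)[c:5]1C`. At the saddle point the reacting atoms form a ring of five atoms: C9, N2, O6, C7 and C5. The step drawn here, read from left to right, is a 1,3-dipolar cycloaddition of a nitrile oxide to an alkyne. What has to be known about the structures? In `[O-:6][N+:2]#[C:9]Br`, C9 carries the bromine and N2 stands between C9 and O6, with a formal positive charge on N2 and a formal negative charge on O6. In `C[C:5]#[C:7]CC`, C7 carries the ethyl group and C5 the methyl group. Two bonds must form, C9-C5 and O6-C7.

Where do the structures come from? The saddle point and the minima on both sides were optimised at B3LYP-D3(BJ)/def2-SVP, and every other level named here is a single point on those geometries. Two questions stay open. How high is the barrier, and how far does that number differ from level to level?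

For what comes now, here the level is B3LYP-D3(BJ)/def2-SVP in the gas phase, energies are told in electronic energy and a barrier is measured from the separated molecules, save where something else is named. The calculation arrives at a barrier of 8.6 kcal/mol at B3LYP-D3(BJ)/def2-SVP in the gas phase, in electronic energy, above the separated molecules. Can that number stand alone? A sceptic asks for other levels. One single point yields a barrier of 12.0 kcal/mol at B3LYP/6-31G(d)//B3LYP-D3(BJ)/def2-SVP in the gas phase, in electronic energy, above the separated molecules. A second brings a barrier of 5.7 kcal/mol at B3LYP-D3(BJ)/6-31G(d)//B3LYP-D3(BJ)/def2-SVP in the gas phase, in electronic energy, above the separated molecules. The third comes to a barrier of 12.1 kcal/mol at M06-2X/6-31G(d)//B3LYP-D3(BJ)/def2-SVP in the gas phase, in electronic energy, above the separated molecules. The fourth gives a barrier of 9.7 kcal/mol at PBE0-D3(BJ)/def2-SVP//B3LYP-D3(BJ)/def2-SVP in the gas phase, in electronic energy, above the separated molecules.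

How much energy lies between the two sides of the drawn step? The geometry's own level has a reaction energy of -88.0 kcal/mol at B3LYP-D3(BJ)/def2-SVP in the gas phase, in electronic energy, between the separate, relaxed molecules of the two sides. The single points, in the same sequence, start with a reaction energy of -87.1 kcal/mol at B3LYP/6-31G(d)//B3LYP-D3(BJ)/def2-SVP in the gas phase, in electronic energy, between the separate, relaxed molecules of the two sides. Then comes a reaction energy of -93.9 kcal/mol at B3LYP-D3(BJ)/6-31G(d)//B3LYP-D3(BJ)/def2-SVP in the gas phase, in electronic energy, between the separate, relaxed molecules of the two sides. The third stands at a reaction energy of -97.0 kcal/mol at M06-2X/6-31G(d)//B3LYP-D3(BJ)/def2-SVP in the gas phase, in electronic energy, between the separate, relaxed molecules of the two sides. The fourth stands at a reaction energy of -95.3 kcal/mol at PBE0-D3(BJ)/def2-SVP//B3LYP-D3(BJ)/def2-SVP in the gas phase, in electronic energy, between the separate, relaxed molecules of the two sides.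

How far does each single point stand from the barrier at the geometry's own level? Taken in the same sequence, in electronic energy in the gas phase, the change from B3LYP-D3(BJ)/def2-SVP to B3LYP/6-31G(d)//B3LYP-D3(BJ)/def2-SVP raises the barrier, counted from the separated molecules, by 3.4 kcal/mol. For the second single point, in electronic energy in the gas phase, the change from B3LYP-D3(BJ)/def2-SVP to B3LYP-D3(BJ)/6-31G(d)//B3LYP-D3(BJ)/def2-SVP lowers the barrier, counted from the separated molecules, by 2.9 kcal/mol. For the third, in electronic energy in the gas phase, the change from B3LYP-D3(BJ)/def2-SVP to M06-2X/6-31G(d)//B3LYP-D3(BJ)/def2-SVP raises the barrier, counted from the separated molecules, by 3.5 kcal/mol. And for the fourth, in electronic energy in the gas phase, the change from B3LYP-D3(BJ)/def2-SVP to PBE0-D3(BJ)/def2-SVP//B3LYP-D3(BJ)/def2-SVP raises the barrier, counted from the separated molecules, by 1.1 kcal/mol. Outside that comparison, ωB97M-V/def2-TZVP, which benchmarks usually find more accurate, gives this step a reaction energy of -92.4 kcal/mol on the same geometries. ωB97M-V/def2-TZVP also gives this step a barrier of 13.2 kcal/mol, though it may overshoot there.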